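`C/[N+:7]([CH2-:2])=[CH:3]\[C:8](C)=O.c1coc([C:10]#[CH:6])n1`

The question is which quantity changes from member to member along with the barrier when one ylide adds across five terminal alkynes that differ only in the group on C10.

Take the partners as drawn. The ylide `C/[N+:7]([CH2-:2])=[CH:3]\[C:8](C)=O` is the same in all five members. C2 is a bare methylene end with a formal negative charge, N7 carries a methyl group and a formal positive charge, and C3 carries one hydrogen and the acetyl group, whose carbonyl carbon is C8. The alkyne, here `c1coc([C:10]#[CH:6])n1`, has a terminal carbon C6 that bears hydrogen and an inner carbon C10 that bears the group that varies. The reaction as drawn is `C/[N+:7]([CH2-:2])=[CH:3]\[C:8](C)=O.c1coc([C:10]#[CH:6])n1>>C[N:7]1[CH2:2][C:10](c2ncco2)=[CH:6][C@@H:3]1[C:8](C)=O`. Two bonds form, C3-C6 and C2-C10, the double bond C3-N7 of the ylide drops to a single bond, and the triple bond C6-C10 of the alkyne is drawn as a double bond in the product. The group that varies sits directly on C10, one of the two carbons that take up a new bond, and it stays there in the product. The product of this member, `CC(=O)[C@H]1C=C(c2ncco2)CN1C`, holds a five-membered ring with one nitrogen atom and one double bond.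

The oxazol-2-yl group joins the alkyne through a ring carbon that stands between the ring oxygen and the ring nitrogen. The 3-furyl alkyne `[CH:6]#[C:10]c1ccoc1` carries a five-membered ring with one oxygen, joined through a ring carbon that has no bond to that oxygen. In the 1,3-dioxolan-2-yl alkyne `[CH:6]#[C:10]C1OCCO1`, the attached atom is a saturated ring carbon with one hydrogen and two oxygens. The 4-pyridyl alkyne `[CH:6]#[C:10]c1ccncc1` carries a six-membered ring whose nitrogen lies three bonds from the point of attachment. In the cyanomethyl alkyne `[CH:6]#[C:10]CC#N`, a methylene group stands between C10 and the cyano group. Grouped as drawn, the oxazol-2-yl, 3-furyl and 4-pyridyl members put an unsaturated ring carbon on C10, while the 1,3-dioxolan-2-yl and cyanomethyl members put a saturated carbon there.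

From the structures one would expect the barrier to depend on how the group on C10 shapes the triple bond. The forecaster reasoned that a conjugating group would lower the empty orbital of the alkyne, and that a saturated group could act only inductively. The forecaster judged that the 4-pyridyl group would make the alkyne the best acceptor and give the lowest barrier. The oxazol-2-yl group was thought to withdraw somewhat less strongly, and it was expected to come next. The 3-furyl group should help mainly through delocalization, and it was expected to come third. The forecaster expected that the 1,3-dioxolan-2-yl alkyne would be somewhat more reactive than the cyanomethyl alkyne, and it reasoned that the cyanomethyl member would have the highest barrier.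

Now the energies. Unless the sentence names something else, read every energy as electronic energy at ωB97M-V/def2-TZVP on geometries from B3LYP-D3(BJ)/def2-SVP in the gas phase and every barrier as measured from the complex of the two partners. The blind forecast that the barriers would rise in the order the 4-pyridyl member, the oxazol-2-yl member, the 3-furyl member, the 1,3-dioxolan-2-yl member and the cyanomethyl member does not hold: in rising order of the barrier in electronic energy above the complex of the two partners at ωB97M-V/def2-TZVP//B3LYP-D3(BJ)/def2-SVP in the gas phase: the oxazol-2-yl member, 6.3 kcal/mol; the 1,3-dioxolan-2-yl member, 7.9 kcal/mol, and the 4-pyridyl member, 8.2 kcal/mol, about the same; the cyanomethyl member, 9.9 kcal/mol, and the 3-furyl member, 10.7 kcal/mol, about the same. These values cover a range of 4.4 kcal/mol between the lowest and the highest value of the barrier in electronic energy above the complex of the two partners at ωB97M-V/def2-TZVP//B3LYP-D3(BJ)/def2-SVP in the gas phase in the series.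

The reaction energy is the quantity to look at next. The calculation finds a reaction energy for the oxazol-2-yl member of -72.0 kcal/mol in electronic energy between the minima at the two ends of the path at ωB97M-V/def2-TZVP//B3LYP-D3(BJ)/def2-SVP in the gas phase. Next comes a reaction energy for the 3-furyl member of -67.2 kcal/mol in electronic energy between the minima at the two ends of the path at ωB97M-V/def2-TZVP//B3LYP-D3(BJ)/def2-SVP in the gas phase. The optimised minima yield a reaction energy for the 1,3-dioxolan-2-yl member of -70.9 kcal/mol in electronic energy between the minima at the two ends of the path at ωB97M-V/def2-TZVP//B3LYP-D3(BJ)/def2-SVP in the gas phase. Alongside stands a reaction energy for the 4-pyridyl member of -68.5 kcal/mol in electronic energy between the minima at the two ends of the path at ωB97M-V/def2-TZVP//B3LYP-D3(BJ)/def2-SVP in the gas phase. The fifth value is a reaction energy for the cyanomethyl member of -68.0 kcal/mol in electronic energy between the minima at the two ends of the path at ωB97M-V/def2-TZVP//B3LYP-D3(BJ)/def2-SVP in the gas phase. Does the reaction energy go along with the barrier here?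

Among the five members, in every pair that differs in both, the lower barrier in electronic energy above the complex of the two partners at ωB97M-V/def2-TZVP//B3LYP-D3(BJ)/def2-SVP in the gas phase goes with the lower reaction energy between the minima at the two ends of the path; in one further pair the barrier differs though the reaction energy does not.

Then the two forming bonds at the transition state. In rising order of the length of C3-C6 at the transition state: the 4-pyridyl member, 2.30 Å; the 3-furyl member, 2.40 Å; the cyanomethyl member, 2.45 Å; the oxazol-2-yl member, 2.49 Å, and the 1,3-dioxolan-2-yl member, 2.50 Å, about the same. The second forming bond has C2-C10 measuring 2.39 Å at the transition state of the oxazol-2-yl member and C2-C10 measuring 2.36 Å at the transition state of the 3-furyl member. The optimised structures of the other members have C2-C10 measuring 2.31 Å at the transition state of the 1,3-dioxolan-2-yl member, C2-C10 measuring 2.42 Å at the transition state of the 4-pyridyl member and C2-C10 measuring 2.34 Å at the transition state of the cyanomethyl member. And the C2-C10 distance, does it go along with the barrier?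

Among the five members, in four of the five pairs that differ in both, the lower barrier in electronic energy above the complex of the two partners at ωB97M-V/def2-TZVP//B3LYP-D3(BJ)/def2-SVP in the gas phase goes with the longer C2-C10 distance at the transition state, in the other one with the shorter; in three further pairs the barrier differs though that distance does not.

Bond orders come next. The bond orders are of Wiberg's kind, in the IAO basis, at B3LYP-D3(BJ)/def2-SVP. The transition state is early in all five members. C3-C6 has made 20% of its change in bond order at the transition state of the oxazol-2-yl member, and C2-C10 has made 21% of its change in bond order. At the transition state of the oxazol-2-yl member, C2-C10 and C3-C6 are about equally far along. C2-C10 and C3-C6 are about equally far along at the transition state of the 3-furyl member, and C2-C10 and C3-C6 are about equally far along at the transition state of the 1,3-dioxolan-2-yl member. C2-C10 and C3-C6 are about equally far along at the transition state of the cyanomethyl member. C3-C6 has made 28% of its change in bond order at the transition state of the 4-pyridyl member, and C2-C10 has made 21% of its change in bond order.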